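`Fc1cccc([C:5]#[N+:9][O-:7])c1.CO[C:2]#[CH:6]`

Start with what you can read off the drawing. In the first partner, C5 carries a phenyl ring with a fluorine meta to it, and C5 is triple-bonded to N9, which bears O7. In the second partner, C2 carries a methoxy group, C6 carries a hydrogen, and a triple bond joins the two carbons. Here is the step as drawn: `Fc1cccc([C:5]#[N+:9][O-:7])c1.CO[C:2]#[CH:6]>>CO[c:2]1[c:5](-c2cccc(F)c2)[n:9][o:7][cH:6]1`.

As drawn, from left to right, this step is a 1,3-dipolar cycloaddition of a nitrile oxide to an alkyne.

Which bonds are new? Two bonds form, C5-C2 and O7-C6, and they close a ring of five atoms.

What should you anticipate for the barrier? The forecaster reasoned that the methoxy group on C2 would raise the alkyne's filled frontier orbital and place the largest coefficient on C6. It reasoned that C5 would be the electrophilic end of the dipole and would pair best with C6. It expected the drawn pairing of C5 with C2 to work against the polarisation of both partners. The forecaster judged that a penalty for this mismatch should come on top of the usual barrier of a nitrile oxide addition. And the reaction energy? The forecaster reasoned that two new sigma bonds and an aromatic ring would make the step strongly downhill.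

So how high is the saddle point? Unless something else is named, barriers are counted from the separated molecules and given in electronic energy, in the gas phase, at ωB97M-V/def2-TZVP//B3LYP-D3(BJ)/def2-SVP. The calculation gives a barrier of 15.8 kcal/mol at ωB97M-V/def2-TZVP//B3LYP-D3(BJ)/def2-SVP in the gas phase, in electronic energy, above the separated molecules. The blind forecast of 14.5 kcal/mol for the barrier in electronic energy above the separated molecules at ωB97M-V/def2-TZVP//B3LYP-D3(BJ)/def2-SVP in the gas phase lies 1.3 kcal/mol under the calculated value and counts as a hit.

Now walk through the kinds of energy. Bring in the vibrational ground state and you have a barrier of 16.3 kcal/mol at ωB97M-V/def2-TZVP//B3LYP-D3(BJ)/def2-SVP in the gas phase, in electronic energy with zero-point energy, above the separated molecules. For enthalpy you get a barrier of 16.0 kcal/mol at ωB97M-V/def2-TZVP//B3LYP-D3(BJ)/def2-SVP in the gas phase, in enthalpy, above the separated molecules. What happens at free energy? There you meet a barrier of 28.3 kcal/mol at ωB97M-V/def2-TZVP//B3LYP-D3(BJ)/def2-SVP in the gas phase, in free energy (harmonic, 1 atm), above the separated molecules.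

What about the soft vibrations? The treatment of low modes after Grimme gives each vibration an entropy between that of a harmonic oscillator and that of a free rotor, closer to the rotor the softer the vibration, while zero-point energy and enthalpy stay harmonic. With that treatment you find a barrier of 29.2 kcal/mol at ωB97M-V/def2-TZVP//B3LYP-D3(BJ)/def2-SVP in the gas phase, in free energy (low modes after Grimme, 1 atm), above the separated molecules.

Next, change the standard state. The harmonic treatment then yields a barrier of 26.4 kcal/mol at ωB97M-V/def2-TZVP//B3LYP-D3(BJ)/def2-SVP in the gas phase, in free energy (harmonic, 1 M), above the separated molecules. The Grimme treatment yields a barrier of 27.3 kcal/mol at ωB97M-V/def2-TZVP//B3LYP-D3(BJ)/def2-SVP in the gas phase, in free energy (low modes after Grimme, 1 M), above the separated molecules.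

Where does the step lead?

The geometry level shows a -78.5 kcal/mol reaction energy at B3LYP-D3(BJ)/def2-SVP in the gas phase, in electronic energy, between the minima at the two ends of the path.

The path ends with a -83.1 kcal/mol reaction energy at ωB97M-V/def2-TZVP//B3LYP-D3(BJ)/def2-SVP in the gas phase, in electronic energy, between the minima at the two ends of the path.

The step has a -87.9 kcal/mol reaction energy at ωB97M-V/def2-TZVP//B3LYP-D3(BJ)/def2-SVP in the gas phase, in electronic energy, between the separate, relaxed molecules of the two sides.

The blind forecast of -68.0 kcal/mol for the reaction energy in electronic energy between the separate, relaxed molecules of the two sides at ωB97M-V/def2-TZVP//B3LYP-D3(BJ)/def2-SVP in the gas phase lies 19.9 kcal/mol over the calculated value.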